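`C/[C:1](C1OCCO1)=[S+:2]\[O-:4].N#CC[C:9]#[CH:7]>>C[C@:1]1(C2OCCO2)[S:2][O:4][CH:7]=[C:9]1CC#N`

`C/[C:1](C1OCCO1)=[S+:2]\[O-:4].FC(F)(F)[C:9]#[CH:7]>>C[C@@:1]1(C2OCCO2)[S:2][O:4][CH:7]=[C:9]1C(F)(F)F`

One class holds both reactions shown: taken from left to right as drawn, either one is a 1,3-dipolar cycloaddition of a sulfine (a thiocarbonyl oxide) to an alkyne.

The single change between the two structures is the group on C9: a cyanomethyl group in the cyanomethyl member, a trifluoromethyl group in the trifluoromethyl member. On the left-hand side of each reaction stand two molecules. One is the sulfine, identical in both members: C1 is doubly bonded to S2, S2 bears O4, a formal positive charge lies on S2 and a formal negative charge on O4, and C1 carries a methyl group and a saturated five-membered ring with two oxygen atoms. The other is an alkyne with a triple bond between C9 and C7; C7 bears a hydrogen atom and C9 bears the varied group. On the right-hand side stands one molecule, a five-membered ring of C1, S2, O4, C7 and C9, and the formal charges are gone. The C1-C9 bond and the O4-C7 bond are new on this side. C1-S2 drops to a single bond, and C9-C7 drops to a double bond. The varied group sits directly on C9, an atom whose bonds change, on both sides of each reaction. In the alkyne, C9 is joined to C7 and that group; in the ring, it is joined to C1, C7 and that group. In the cyanomethyl member a methylene carbon is attached to C9 and bears the cyano group; in the trifluoromethyl member the attached carbon bears three fluorine atoms.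

Which member has the lower, that is the more negative, reaction energy is said only for differences above 1.0 kcal/mol; only the kind of energy changes; level and medium stay B3LYP-D3(BJ)/def2-SVP and the gas phase; a reaction energy is, for both members, the difference between the separate, relaxed molecules of the two sides, left-hand side subtracted from right-hand side; structures are not part of the comparison: reactants and products are those of B3LYP-D3(BJ)/def2-SVP, and so are the harmonic frequencies; the conditions behind a free energy are an ideal gas at 1 atm for each molecule, and 298.15 K; both reactions join two molecules into one; the entropy lost with the free motion of two molecules enters only the free energy, with a plus sign. In electronic energy, -66.9 kcal/mol is computed as the reaction energy of the cyanomethyl member, -73.1 kcal/mol as that of the trifluoromethyl member: a difference of 6.2 kcal/mol, and the trifluoromethyl member lies lower. The reaction energies in free energy are -47.8 kcal/mol (the cyanomethyl member) and -55.0 kcal/mol (the trifluoromethyl member): the trifluoromethyl member is lower in reaction energy by 7.2 kcal/mol. On paper, the trifluoromethyl member's reaction forwards and the cyanomethyl member's backwards add up to an exchange, whose energy is the trifluoromethyl member's reaction energy less the cyanomethyl member's. The cyanomethyl member's reaction energy shifts by +19.1 kcal/mol between electronic energy and free energy; the trifluoromethyl member's shifts by +18.1 kcal/mol; the difference was -6.2 kcal/mol and becomes -7.2 kcal/mol: a change of 1.0 kcal/mol. For this class the count runs over 566 pairs, which draw on 461 reactions: this change of the kind of energy shifts a reaction energy by 17.2 kcal/mol and the difference within a pair by 0.6 kcal/mol, median sizes; in eight pairs out of ten the difference changes by at most 1.0 kcal/mol; of 435 pairs with a lower member in electronic energy, that member is still the lower in free energy in 403, the other one in none, and the call is too close in 32; this pair is part of that count. If the pair is a new one of this class, take the difference as it stands in electronic energy and use that value in free energy: eight pairs out of ten stay within 1.0 kcal/mol; the lower member stays the lower in 403 of 435 pairs that can be ranked; single reaction energies are shifted at least twice as much, 17.2 kcal/mol against 0.6 kcal/mol in the median; the accuracy of the harmonic treatment is not what these counts test. The rule, applied to this pair, misses by 1.0 kcal/mol, within the 1.0 kcal/mol allowed; the trifluoromethyl member stays the lower member, in electronic energy and in free energy.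

How often such an estimate holds was counted on some computed cases of the class; for further cases it may hold less often.

A basis as small as def2-SVP describes oxidised sulfur poorly. The electronic reaction energies are better taken from ωB97M-V/def2-TZVP, which on the same geometries gives -54.5 kcal/mol for the cyanomethyl member and -60.2 kcal/mol for the trifluoromethyl member.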